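The bonds that have to be made and broken are named by the atom labels in `CCC[S@@:2](=[O:5])[S:8][CH3:4]>>CCC[S:2][OH:5].[S:8]=[CH2:4]`. As drawn, from left to right, this step is a syn elimination of a thiosulfinate over five centres, giving a thiocarbonyl compound and a sulfenic acid. The reactant has a propyl chain on S2, which also carries O5 by a double bond and S8 by a single bond. S8 bears the methyl group of C4, and H4 is one of the three hydrogens on C4. One bond forms, H4-O5, and two break, H4-C4 and S8-S2. S2-O5 drops to a single bond, and C4-S8 rises to a double bond. At the saddle point H4, O5, S2, S8 and C4 form a ring of five atoms. What is new in the products is a hydroxyl group on S2, made of O5 and H4, and a methylene end at C4, doubly bonded to S8. In this class one molecule passes through the saddle point; its barriers here are measured from the reactant at its lowest located minimum, at B3LYP-D3(BJ)/def2-SVP, gas phase, on that level's own geometries and harmonic frequencies. Zero-point energy is what a molecule's vibrations keep at absolute zero; a barrier takes in its change from starting point to saddle point. On this step a correction of -3.4 kcal/mol links the electronic barrier, 17.7 kcal/mol, to the barrier with zero-point energy, 14.3 kcal/mol. Among 96 steps of this class the correction runs from -3.9 kcal/mol to -3.3 kcal/mol in four cases of five, with -3.5 kcal/mol as its median; the step told here lies inside that range. For a further step of the class: its electronic barrier less 3.5 kcal/mol, margin 0.4 kcal/mol: enough in at least four of five counted steps. 17.7 kcal/mol less 3.5 kcal/mol leaves 14.2 kcal/mol; computed: 14.3 kcal/mol; the gap, 0.1 kcal/mol, lies inside the margin. The def2-SVP basis is too small for the bonds of oxidised sulfur. B3LYP-D3(BJ)/def2-SVP puts this step's electronic barrier too low: on the same geometries ωB97M-V/def2-TZVP gives 27.8 kcal/mol.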